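Bonds to make in `[N-:1]=[N+:5]=[O:4].CC(C)C[CH:7]=[CH2:2]>>CC(C)C[C@@H:7]1[N:1]=[N:5][O:4][CH2:2]1`: O4-C2 and N1-C7. O4-N5 and C2-C7 each drop to a single bond. As drawn, from left to right, this step is a 1,3-dipolar cycloaddition of nitrous oxide to an alkene. Nitrous oxide is a chain of three heavy atoms: N1 at one end with the formal negative charge, N5 in the middle with the formal positive charge, O4 at the other end. The alkene is a terminal one: C2 is its bare methylene end, and C7 carries one hydrogen and an isobutyl chain. What is new in the product is a neutral ring of five atoms, closed by the two new bonds. O4 now bears the ring methylene C2, N1 now bears C7, and C7, with its chain, is a stereocentre as drawn.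

Geometries from B3LYP-D3(BJ)/def2-SVP; on them electronic energies in the gas phase, barriers from the separated molecules. The barrier of this step: 28.4 kcal/mol at B3LYP/def2-SVP; 23.7 kcal/mol at B3LYP-D3(BJ)/def2-SVP; the move, -4.7 kcal/mol. The 284 steps of its class computed alike show -5.6 kcal/mol in the median for that change, eight of ten between -6.5 kcal/mol and -4.7 kcal/mol: this step lies at the upper edge of that span. For a next step computed alike, put the B3LYP-D3(BJ)/def2-SVP barrier at the B3LYP/def2-SVP barrier plus the class's median, allowance 0.9 kcal/mol: eight of ten or more of the steps counted came within the allowance. This step's own barriers, 28.4 kcal/mol at B3LYP/def2-SVP and 23.7 kcal/mol at B3LYP-D3(BJ)/def2-SVP, differ by 4.7 kcal/mol; the sum comes to 22.8 kcal/mol with the median, 0.9 kcal/mol away: within the allowance. This step is one of the 284 steps counted.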